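Which groups sit on or next to the reacting atoms? The step as drawn is `COC(=O)[C@@:7]12[CH:8]=[CH:10][C@@H:5]([C:9](=O)[O:3]1)[C:11](C(C)=O)=[CH:4]2>>COC(=O)[c:7]1[cH:8][cH:10][cH:5][c:11](C(C)=O)[cH:4]1.O=[C:9]=[O:3]`.

As drawn, from left to right, this step is a retro-Diels-Alder loss of carbon dioxide from the bicyclic adduct of a 2-pyrone and an alkyne.

How is the reactant built? Its two bridgehead carbons are C7 and C5, joined by three bridges of two atoms each. One bridge runs from C7 through C8 and C10 to C5, with a double bond between C8 and C10. A second runs from C7 through C4 and C11 to C5, with a double bond between C4 and C11. The third runs from C7 through O3 and C9 to C5, and C9 is a carbonyl carbon. C7 bears a methyl ester group, and C5 bears one hydrogen. Next to C5, C11 carries an acetyl group; next to C7, C4 carries a hydrogen.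

Which bonds break? Two: C5-C9 and C7-O3, the bonds that tie the third bridge to the bridgeheads.

What becomes of that bridge? O3-C9 rises to a double bond. C9 is then the carbon of carbon dioxide, `O=C=O`, with a double bond to each of its two oxygens.

What becomes of the carbon ring? C7, C8, C10, C5, C11 and C4 form a six-membered ring with two double bonds in the reactant. C5-C10, C5-C11, C8-C7 and C7-C4 gain double-bond character. In `COC(=O)[c:7]1[cH:8][cH:10][cH:5][c:11](C(C)=O)[cH:4]1` the new feature is a benzene ring, in which C7 bears the ester group, C11 bears the acetyl group with C4 between them, and C5 bears its hydrogen.

In this class one molecule passes through the saddle point; its barriers here are measured from the reactant at its lowest located minimum, at B3LYP-D3(BJ)/def2-SVP, gas phase, on that level's own geometries and harmonic frequencies. At absolute zero the vibrations still hold energy, the zero-point energy; its change up to the saddle point corrects the electronic barrier. The electronic barrier of this step, 13.3 kcal/mol, becomes 11.9 kcal/mol with zero-point energy: the correction amounts to -1.4 kcal/mol. 356 of this class's steps give a median correction of -1.7 kcal/mol; their middle four fifths span -1.9 kcal/mol to -1.5 kcal/mol; the step told here lies over that range. A margin of 0.2 kcal/mol around the electronic barrier less 1.7 kcal/mol took in at least four in five of these steps: keep it for a further step. Here: 13.3 kcal/mol less 1.7 kcal/mol leaves 11.6 kcal/mol, against 11.9 kcal/mol computed: 0.3 kcal/mol apart, outside the margin.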